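The forecaster thought first of the separated charges on nearby atoms. I write the step down as drawn: `CO[C@]([C@]1([C@@H](O)[C@](O)(CO)[C@@H]([C@@H](CO)O)O1)C[C@@H](C(O)=O)N)([NH2+:2]CCC)[O-:7].c1ccc[c:4](=[O:5])[nH:8]1>>CO[C@]([NH:2]CCC)([OH:7])[C@]1([C@@H](O)[C@@]([C@H](O1)[C@@H](CO)O)(CO)O)C[C@H](N)C(=O)O.c1[c:4]([n:8]ccc1)[OH:5]`. The change drawn is a proton relay through 2-pyridone which converts a zwitterionic tetrahedral adduct into the neutral one. I read the labels. The substrate carries a positive charge on N2, which bears H2. It carries a negative charge on O7. Both atoms hang on one carbon. The pyridone has H8 on N8 and O5 on C4. As drawn, O7-H8 forms and H2-O5 forms. N2-H2 breaks and N8-H8 breaks. Four bonds, then: two new, two lost.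

Now the forecaster's reasoning. The forecaster reasoned that such charges would make the reactant very high in energy. It expected the loss of both charges to release far more energy than the tautomerisation of the pyridone would cost. The forecaster concluded that the step should run strongly downhill. It expected an early transition state and a barrier to match. The forecaster assumed that both protons would be partly drawn toward their new partners in the reactant. It expected thermal corrections to change the barrier very little.

Now the two new bonds. The forecaster thought that O7 would be by far the strongest base present. It judged that the hydrogen on N8 would be fairly acidic, so H8 should be the hydrogen further along. It expected H8 to stand closer to O7 than to N8 in the transition state. The forecaster reasoned that O5 would be a much weaker base until the ring gained anionic character. It expected H2 to stay mostly on N2, in close contact with O5. It expected the transfer of H2 to finish beyond the saddle point.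

I leave the forecast there and go to the calculation. A neural network potential named OrbMol v2 supplied energies and geometries. Barriers start from the path's first minimum, in gas-phase free energy (298 K and 1 atm, low modes treated after Grimme), unless noted; at the reactant end the molecules form one complex.

How high is the climb? For this step I get a barrier that comes to 5.5 kcal/mol. The blind forecast of 2.5 kcal/mol for the barrier ended up 3.0 kcal/mol too low. Next comes a reaction energy that comes to 3.8 kcal/mol from one end of the path to the other, with the products still together as one complex. At this level the path runs uphill, so the forecast of a strongly downhill step did not hold. One initial conformer underlies the barrier.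

Now the geometry, one bond at a time. The two bonds that break begin with an N2-H2 length of 1.04 Å at the start of the path and an N8-H8 distance of 1.04 Å at the reactant end of the path. At the transition state I find N2-H2 measuring 1.26 Å in the transition state and an N8-H8 distance of 1.30 Å at the transition state. The bond orders are Wiberg's, computed with GFN2-xTB. In these terms the two bonds carry N2-H2 with a bond order of 0.46 in the transition structure and N8-H8 with a bond order of 0.40. In the pyridone I note O5-C4 with a bond order of 1.30. The two new bonds show O7-H8 with a bond order of 0.47 and H2-O5 with a bond order of 0.41.

I turn to the distances of the new bonds. My yardsticks are an O7-H8 distance of 1.00 Å at the path's end and an H2-O5 distance of 1.01 Å at the path's product end. The saddle point has O7-H8 measuring 1.18 Å in the transition structure. The forecast of 1.15 Å for O7-H8 turned out 0.03 Å too short. The remaining question concerns O5. The same structure has H2-O5 of length 1.24 Å at the saddle. The guess of 1.35 Å for H2-O5 was 0.11 Å too long. The potential was built to copy ωB97M-V/def2-TZVPD. A fit to DFT on like steps lowered the energy of the saddle point by three tenths of a kcal/mol.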